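Notes on this epoxidation step, for later. On the alkene side, `CNC(=O)[CH:4]=[CH2:2]`, C4 carries the amide carbonyl and keeps one hydrogen of its own; the amide nitrogen bears a methyl group and one hydrogen. C2 is a plain methylene end, with two hydrogens and no other group. On the oxidant side, `FC(F)(F)[C:1](=[O:9])[O:10][OH:3]`, C1 carries the trifluoromethyl group and the carbonyl oxygen O9. O10 ties C1 to O3, and O3 holds H3, so the peroxide link O3-O10 stands right beside the acid carbon.

The right-hand side as drawn is `CNC(=O)[C@@H:4]1[CH2:2][O:3]1` and `FC(F)(F)[C:1]([OH:9])=[O:10]`. The epoxide on that side has a three-membered ring. Going through the atoms one at a time: O3 is the atom handed over. On the left it is bonded to O10 and H3, on the right to C2 and C4, so C2-O3 forms, C4-O3 forms, O3-O10 breaks and O3-H3 breaks. C2 and C4 carry different groups, yet each of them is bonded to O3 on the right. C2-C4 drops to a single bond. H3 moves over to the carbonyl oxygen of the oxidant, so H3-O9 is a new bond. C1-O9 drops to a single bond, and O10-C1 rises to a double bond, so the leftover fragment is the carboxylic acid. The amide group stays on C4 and the trifluoromethyl group stays on C1 from one side to the other.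

No structure was relaxed in a solvent: each number there rests on single points at the gas-phase geometries and is set against the gas phase; energies are electronic, at B3LYP-D3(BJ)/def2-SVP, the barrier counted from the complex of the two partners; 0.5 kcal/mol or less counts as about the same. The calculation gives this step a barrier of 16.4 kcal/mol in the gas phase. O3 is the atom that changes partners here, from O10 and H3 to C2 and C4. For acetonitrile, the conductor-like model lowers the barrier by 1.9 kcal/mol; SMD lowers it by 1.7 kcal/mol. For toluene, the conductor-like model lowers the barrier by 1.1 kcal/mol; SMD lowers it by 1.2 kcal/mol. H3 ends on O9, the carbonyl oxygen of the oxidant as drawn. In the conductor-like model the barrier comes out 0.8 kcal/mol lower in acetonitrile than in toluene. The charges are IAO charges. The named atoms are, as drawn, the alkene carbons C2 and C4, the peroxide oxygens O3 and O10, the acid carbon C1 with its carbonyl oxygen O9, and the peroxide hydrogen H3; at them C2-O3, C4-O3 and H3-O9 form, O3-H3 and O3-O10 break, C2-C4 drops to a single bond, C1-O9 drops to a single bond, and O10-C1 rises to a double bond. Signs aside, the named atoms bear about as much charge at the transition state as at the reactant end of the path. Of every 100 steps computed alike whose named atoms bear about as much charge, signs aside, at the transition state, acetonitrile in the conductor-like model lowers the barrier in 47, leaves it about the same in 35 and raises it in 18: this step is one of the 47 with the lower barrier; in SMD acetonitrile lowers this step's barrier.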